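`C=[CH:1][O:5]C(C)O.[O:2]=[CH2:7]>>C=[CH:1][O:2][CH2:7][O:5]C(C)O` is the first reaction and `[NH:4]=[CH2:6].C=N[CH:3]=O>>C=N[C:3](=O)[NH:4][CH3:6]` is the second reaction. When formaldehyde inserts into a carbon-oxygen bond of a vinyl ether and methanimine inserts into the carbon-hydrogen bond of a formyl group, which of the two has the higher free-energy barrier, and how far apart do the two barriers lie in electronic energy and in free energy?

The first reaction starts from `C=[CH:1][O:5]C(C)O`. A vinyl group, its inner carbon labelled C1, is joined to the ether oxygen O5. O5 is bonded in turn to a carbon that bears a methyl group, a hydroxyl group and one hydrogen. The partner is formaldehyde, `[CH2:7]=[O:2]`, whose oxygen is O2 and whose carbon is C7. Read against these structures, the product has the vinyl group on O2, the carbon with the methyl and hydroxyl groups still on O5, and C7 as a methylene link between the two oxygens. Two bonds form and one breaks: C7-O5 forms, C1-O2 forms and C1-O5 breaks. C7-O2 drops to a single bond. The reacting atoms C1, O5, C7 and O2 form a ring of four atoms at the saddle point. New at the end is a methylene carbon with an oxygen on each side, while the carbon-carbon double bond, the methyl group and the hydroxyl group come through as drawn. The hydrogens of this reaction sit on the vinyl carbons, on the methyl group, on the carbon beside O5, on the hydroxyl oxygen and on C7, and all of them keep their places.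

The second reaction starts from methanimine, `[CH2:6]=[NH:4]`, whose nitrogen N4 bears one hydrogen and is doubly bonded to the methylene carbon C6. The partner, `C=N[CH:3]=O`, carries a formyl group on a nitrogen that is itself doubly bonded to a methylene carbon. Its formyl carbon is C3, and the hydrogen on that carbon is H3. In the product N4 sits on C3 and the former H3 sits on C6, which has become a methyl carbon. Again two bonds form and one breaks: C6-H3 forms, N4-C3 forms and C3-H3 breaks. C6-N4 drops to a single bond. The reacting atoms C3, H3, C6 and N4 form a ring of four atoms at the saddle point. New at the end is a carbonyl group between two nitrogens: one keeps its double bond to a methylene carbon, and the other, N4, carries a hydrogen and a methyl group. Apart from H3, the hydrogens sit on the two methylene carbons and on N4, and they keep their places.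

The two drawings run alike in outline: the double bond of formaldehyde or of methanimine opens, and its two ends take up the two atoms of a single bond in the partner. They part at that single bond, which joins carbon to oxygen in the first reaction and carbon to hydrogen in the second reaction. The products part as well, with an oxygen on each side of a methylene carbon in the first reaction and a nitrogen on each side of a carbonyl carbon in the second reaction. Read off side by side, in the second reaction a hydrogen is among the atoms whose bonds form or break, in the first reaction none is; both start from two molecules and end as one; the two are paired because their electronic barriers lie within 5.0 kcal/mol, their heavy atoms within three, they share no molecule and are not of one class.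

Each barrier is counted from the separated molecules; all stand at ωB97M-V/def2-TZVP on geometries from B3LYP-D3(BJ)/def2-SVP in the gas phase. A frequency calculation at B3LYP-D3(BJ)/def2-SVP gives the zero-point and thermal terms; the temperature is 298.15 K.

From electronic energy to free energy, the first reaction's barrier in kcal/mol reads 57.8 (electronic energy), 59.6 (zero-point energy added), 58.4 (enthalpy), 71.0 (free energy, harmonic, 1 atm), 69.3 (free energy, low modes after Grimme, 1 M). For the second reaction, in kcal/mol: 56.8 in electronic energy, 57.0 with zero-point energy, 55.7 as an enthalpy, 68.8 as a free energy (harmonic, 1 atm), 66.9 as a free energy (low modes after Grimme, 1 M).

Moving the standard state from 1 atm to 1 M lowers both free-energy barriers by 1.9 kcal/mol at 298.15 K (RT ln 24.46): in each reaction two molecules become one saddle point. What is left of the last step once the standard state is set aside, +0.2 in the first reaction and 0.0 kcal/mol in the second, is the low modes' treatment after Grimme.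

The two barriers, within 1.0 kcal/mol of each other in electronic energy, lie 2.4 kcal/mol apart in free energy (low modes after Grimme, 1 M), the first reaction's the higher. Zero-point energy changes the first reaction's barrier less the second's by +1.6, the step to enthalpy by +0.1, the step to free energy by -0.5 and the last step by +0.2 kcal/mol: +1.4 kcal/mol in all, from +1.0 kcal/mol in electronic energy to +2.4 kcal/mol in free energy (low modes after Grimme, 1 M); a plus raises the first reaction's barrier against the second's. Of the four steps zero-point energy moves the gap most; among pairs of this kind (a hydrogen at the changing bonds in one reaction alone; both from two molecules to one) chosen as this one is, computed alike, in which one step leads at all, it is that step in 57 of every 100. Zero-point energy shifts the second reaction's barrier by +0.2 and the first reaction's by +1.8 kcal/mol; the lower of the two steps is the second reaction's.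

The bond C3-H3, which breaks, sits in the formyl group of the second reaction as drawn, on the carbon that also carries the carbonyl oxygen. As drawn, the first reaction starts with ten bonds to hydrogen, the second with six. The first reaction has ten modes above 2,500 cm-1 in the two separate molecules and ten at the saddle point; the second has six and five; in both the first count equals the number of bonds to hydrogen atoms; in the second reaction one bond to hydrogen breaks, C3-H3, and one such mode is missing at the saddle point; in the first reaction none breaks and none is missing. Of the two zero-point steps the modes above 2,500 cm-1 give +0.3 in the first reaction and -3.8 kcal/mol in the second, the lower in the second reaction; all other modes together give +1.5 in the first and +4.0 kcal/mol in the second. In the second reaction all other modes together give back about what the modes above 2,500 cm-1 take. In this pair, as in 67 of 100 of its kind, the lower zero-point step is that of the reaction with a hydrogen among the atoms whose bonds form or break; here every pair of the kind is counted, whichever step leads, and only the two zero-point steps are compared.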